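Which bonds change in the step `C[C@:9]12C[C@H](C(F)(F)F)[C@H:6]([CH:8]=[N:2]1)[N:4]=[N:3]2>>C[C:9]1=[N:2][CH:8]=[CH:6][C@@H](C(F)(F)F)C1.[N:4]#[N:3]`, what stands on each side of it, and where does this step stand in its class?

C9-N3 and N4-C6 have to break. The step drawn here, read from left to right, is a retro-Diels-Alder loss of dinitrogen from the bicyclic adduct of an azine and an alkene.

The reactant is a single bicyclic molecule with C9 and C6 as its two bridgehead carbons, joined by three bridges of two atoms each. One bridge is the pair N3 and N4, doubly bonded to each other, with N3 on C9 and N4 on C6. A second is the pair N2 and C8, also doubly bonded, with N2 on C9 and C8 on C6. The third is a methylene carbon on C9 and, next to it, a carbon that carries the trifluoromethyl group and is bonded to C6. C9 also carries a methyl group, and C6 a hydrogen.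

The product side holds two molecules. One is dinitrogen, `[N:4]#[N:3]`, built from N3 and N4, and here N3-N4 rises to a triple bond. The other is `C[C:9]1=[N:2][CH:8]=[CH:6][C@@H](C(F)(F)F)C1`, a six-membered ring with one nitrogen. In this ring C9-N2 rises to a double bond, C8-N2 drops to a single bond, and C6-C8 rises to a double bond.

A reaction energy is the difference between the separate, relaxed molecules of the two sides; the comparison is of electronic energies in the gas phase; one set of geometries, optimised at B3LYP-D3(BJ)/def2-SVP, serves both levels. The reaction energy of this step is -38.0 kcal/mol at B3LYP/def2-SVP, -32.7 kcal/mol at B3LYP-D3(BJ)/def2-SVP: the reaction energy shifts by +5.3 kcal/mol. Within the class, over 538 counted steps, the median shift is +5.4 kcal/mol, with eight of ten between +4.8 kcal/mol and +5.9 kcal/mol; this step is among those counted and lies inside that span. On a further step of the class, the reaction energy at B3LYP-D3(BJ)/def2-SVP is estimated as the one at B3LYP/def2-SVP plus 5.4 kcal/mol, give or take 0.6 kcal/mol (how far the span above reaches from its median); the margin tells how well the one level can stand in for the other in this class, not how accurate either is. Applied to this step, the rule turns -38.0 kcal/mol into -32.6 kcal/mol (plus 5.4 kcal/mol), against -32.7 kcal/mol at B3LYP-D3(BJ)/def2-SVP, 0.1 kcal/mol away, inside the margin.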